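The first reactant, `O=C[c:1]1[cH:9][cH:6]o[cH:4]1`, is a five-membered ring with one oxygen, and it bears a formyl group on C1. C4 and C6 are the two ring carbons next to that oxygen, and C9 lies between C1 and C6. The second reactant, `[O:3]=[CH:2]c1cccs1`, is an aldehyde whose carbonyl carbon C2 carries a thienyl ring and whose carbonyl oxygen is O3. Two bonds form, C6-C2 and C4-O3, and the bicyclic product is `O=CC1=C[C@@H]2O[C@H]1O[C@H]2c1cccs1`. At the exo transition state the reacting atoms form a ring of six atoms.

The forecaster reasoned that the oxygen ring would have to give up its cyclic stabilisation to serve as a diene. It reasoned that a carbonyl pi bond should be reluctant to add, and that the formyl group on C1 would weaken the diene's donor ability. The forecaster thought that the thienyl group would lose its conjugation with the carbonyl as C2 becomes tetrahedral. A costly climb was therefore expected. For the reaction energy the forecaster judged that the bonds given up and the bonds made should be close to balance, and that the acetal at C4 and the retained conjugation of the formyl group would tip the step slightly toward the product.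

One convention comes ahead of the energies: barriers are counted from the separated molecules; unless something else is named they are given in electronic energy, in the gas phase, at ωB97M-V/def2-TZVP//B3LYP-D3(BJ)/def2-SVP. For the saddle point the calculation finds a barrier in electronic energy above the separated molecules at ωB97M-V/def2-TZVP//B3LYP-D3(BJ)/def2-SVP in the gas phase that comes to 29.4 kcal/mol. The blind forecast of 32.0 kcal/mol for the barrier in electronic energy above the separated molecules at ωB97M-V/def2-TZVP//B3LYP-D3(BJ)/def2-SVP in the gas phase was 2.6 kcal/mol too high. On the balance of the two sides, the computed result is a 6.8 kcal/mol reaction energy in electronic energy between the separate, relaxed molecules of the two sides at ωB97M-V/def2-TZVP//B3LYP-D3(BJ)/def2-SVP in the gas phase. The blind forecast of -3.0 kcal/mol for the reaction energy in electronic energy between the separate, relaxed molecules of the two sides at ωB97M-V/def2-TZVP//B3LYP-D3(BJ)/def2-SVP in the gas phase was 9.8 kcal/mol too low.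

The kind of energy is varied next. Going from electronic energy to electronic energy with zero-point energy at B3LYP-D3(BJ)/def2-SVP in the gas phase raises the barrier, counted from the separated molecules, by 1.1 kcal/mol. Going from electronic energy to enthalpy at B3LYP-D3(BJ)/def2-SVP in the gas phase moves the barrier, counted from the separated molecules, by 0.6 kcal/mol, which counts as about the same. The free energy of activation is the difference in free energy between the transition state and the chosen starting point, thermal and entropic terms included. Going from electronic energy to free energy (harmonic, 1 atm) at B3LYP-D3(BJ)/def2-SVP in the gas phase raises the barrier, counted from the separated molecules, by 14.0 kcal/mol. Changing the standard state leads to a barrier in free energy (harmonic, 1 M) above the separated molecules at ωB97M-V/def2-TZVP//B3LYP-D3(BJ)/def2-SVP in the gas phase that comes to 41.6 kcal/mol. With the low modes treated after Grimme, the same saddle point has a barrier in free energy (low modes after Grimme, 1 M) above the separated molecules at ωB97M-V/def2-TZVP//B3LYP-D3(BJ)/def2-SVP in the gas phase that comes to 42.5 kcal/mol.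

The starting point of the count remains. Taking the complex as the zero yields a barrier in electronic energy above the complex of the two partners at ωB97M-V/def2-TZVP//B3LYP-D3(BJ)/def2-SVP in the gas phase that comes to 34.5 kcal/mol.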